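Question: which bonds change in the step `O=[c:5]1[o:7][c:1](-c2ccccc2)[n:3][n:9]1-c1cccnc1>>O=[C:5]=[O:7].c1ccc([C:1]#[N+:3][N-:9]c2cccnc2)cc1`, and which molecules stand on each side of it?

C1 carries a phenyl ring. N9 carries a pyridine ring, whose point of attachment is separated from the pyridine nitrogen by one ring carbon. C5 bears an oxygen outside the ring through a double bond, and its two ring neighbours are O7 and N9. O7 links C5 to C1, while N3 bears no substituent and stands between C1 and N9. As drawn, from left to right, this step is a loss of carbon dioxide from a 1,3,4-oxadiazol-2(3H)-one to a nitrile imine.

The reactant `O=[c:5]1[o:7][c:1](-c2ccccc2)[n:3][n:9]1-c1cccnc1` is one neutral molecule built on a five-membered ring of two carbons, two nitrogens and one oxygen. The product side holds two molecules. One is carbon dioxide, `O=[C:5]=[O:7]`, made up of C5, O7 and the oxygen that was outside the ring. The other is the nitrile imine `[C:1](#[N+:3][N-:9]c1cccnc1)c1ccccc1`, an open chain running C1, N3, N9, with a formal positive charge on N3 and a formal negative charge on N9.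

Two bonds break: C1-O7 and N9-C5. No bond forms between atoms that were apart in the reactant. C5-O7 rises to a double bond, which gives C5 two double bonds to oxygen. C1-N3 is drawn double in the ring and triple in the nitrile imine. In the product, C1 has two neighbours, N3 and the phenyl ring, and N9 has two, N3 and the pyridine ring.

Electronic energies in the gas phase are used throughout; each reaction energy is taken between the separate, relaxed molecules of the two sides; one set of geometries, optimised at B3LYP-D3(BJ)/def2-SVP, serves both levels. For this step the calculation gives a reaction energy of 43.2 kcal/mol at B3LYP-D3(BJ)/def2-SVP and of 47.9 kcal/mol at ωB97M-V/def2-TZVP; the shift is +4.7 kcal/mol. Among the 111 steps counted for this class, the median shift is +4.0 kcal/mol and eight of ten fall between +3.3 kcal/mol and +4.9 kcal/mol; this step is among those counted and lies inside that span. With a further step of this class in hand, add 4.0 kcal/mol to the value at B3LYP-D3(BJ)/def2-SVP, and the result estimates its reaction energy at ωB97M-V/def2-TZVP, allowing 0.9 kcal/mol, as far as that span reaches from the median; such a margin covers the move from one level to the other and says nothing of the error left at the second. Applied to this step, the rule turns 43.2 kcal/mol into 47.2 kcal/mol (plus 4.0 kcal/mol); at ωB97M-V/def2-TZVP the calculation gives 47.9 kcal/mol; the difference, 0.7 kcal/mol, is inside the margin.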